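How high is the barrier when this aryl azide adds to this methylcyclopropene, and is it one number or several?

Start with the drawn reaction, `Fc1cccc([N:5]=[N+:7]=[N-:2])c1.C[C:8]1=[CH:9]C1>>C[C@:8]12C[C@H:9]1[N:2]=[N:7][N:5]2c1cccc(F)c1`, and read off what sits on each reacting atom. In the azide, N5 is the nitrogen bonded to the aryl ring, N7 is the central nitrogen with the formal plus charge, and N2 is the terminal nitrogen with the formal minus charge. The aryl ring also carries a fluorine, and one ring carbon stands between the carbon bearing the fluorine and the carbon bearing N5. So the fluorine is meta to the azide group.

In the other molecule, C8 and C9 are the two carbons of a double bond inside a ring of three carbons. C8 carries the methyl group, C9 carries one hydrogen, and the third ring atom is a methylene carbon joined to both.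

Now take the two ends of the azide and those two carbons. The product shows which end goes where: N5, with its aryl ring, is bonded to C8, the carbon with the methyl group, and N2 is bonded to C9, the carbon with the hydrogen. Two bonds form, N5-C8 and N2-C9. C8 then has four neighbours other than hydrogen: the methyl carbon, C9, the methylene carbon and N5. The ring of three carbons is still there in the product, with C8-C9 as one of its sides. No atom leaves, and the product holds every atom of both molecules. At the saddle point, N5, N7, N2, C9 and C8 form a ring of five atoms.

Each number in a solvent rests on single points at the gas-phase geometries, in electronic energy at B3LYP-D3(BJ)/def2-SVP, and is set against the gas phase; the barrier is counted from the complex of the two partners; up to 0.5 kcal/mol counts as about the same.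

The calculation gives this step a barrier of 15.5 kcal/mol in the gas phase.

In the conductor-like model acetonitrile raises the barrier by 0.3 kcal/mol and toluene raises it by 0.2 kcal/mol: both count as about the same as in the gas phase.

In SMD acetonitrile lowers the barrier by 0.4 kcal/mol and toluene lowers it by 0.7 kcal/mol: the first counts as about the same as in the gas phase.

Between the conductor-like model and SMD the barrier differs most for toluene: by 0.9 kcal/mol, SMD's being the lower.

By charge is meant the IAO charge.

The labelled atoms are the three azide nitrogens N5, N7 and N2 and the two ring carbons C8 and C9: N5-C8 and N2-C9 form, N5-N7 and C8-C9 each drop to a single bond, and N2-N7 is drawn as a double bond on both sides.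

The labelled atoms bear 0.21 e less charge, whatever its sign, at the transition state than at the reactant end of the path.

In every 100 steps computed alike whose labelled atoms bear over 0.10 e less charge, signs aside, at the transition state, acetonitrile in the conductor-like model lowers the barrier in 31, raises it in 33 and leaves it about the same in 36: this step belongs to the 36 with about the same barrier; in SMD acetonitrile leaves this step's barrier about the same.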